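Which groups sit at the reacting atoms of `O[CH:4]=[O:3].C[CH:7]=[CH2:1]>>C[CH:7]1[O:3][CH:4](O)[CH2:1]1`? A hydroxyl group and a hydrogen sit on C4, and a methyl group and a hydrogen sit on C7.

The steps of one class all share one pattern of changing bonds between the same elements; in this step a carbon-carbon bond forms, a carbon-oxygen bond forms, a carbon-carbon double bond becomes a single bond and a carbon-oxygen double bond becomes a single bond; the members are steps that start from two molecules, taken from a public data set and computed anew.

The class takes in which changing bonds share an atom and leaves out all else in a structure; in size the members go up to 10 non-hydrogen atoms.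

What are the two molecules? `[O:3]=[CH:4]O` is formic acid, with its carbonyl group between C4 and O3. `[CH2:1]=[CH:7]C` is propene, with its double bond between C7 and C1, and C1 is the methylene end, carrying two hydrogens.

Which atoms pair up? The carbonyl carbon C4 meets the methylene end C1, and the new C1-C4 bond forms. The carbonyl oxygen O3 meets the methyl-bearing carbon C7, and the new C7-O3 bond forms. In the same step, C7-C1 drops to a single bond and C4-O3 drops to a single bond. At the saddle point, C1, C4, O3 and C7 form a ring of four atoms.

What is new in the product? Two molecules have become one, `C[CH:7]1[CH2:1][CH:4](O)[O:3]1`, an oxetane: a four-membered ring of three carbons and one oxygen. C4 now bears its hydroxyl group and the ring oxygen O3, C7 bears its methyl group and O3, and C1 is a ring methylene.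

On geometries from B3LYP-D3(BJ)/def2-SVP throughout: electronic energies in the gas phase, with barriers from the separated molecules.

53.0 kcal/mol at B3LYP-D3(BJ)/def2-SVP, 54.1 kcal/mol at ωB97M-V/def2-TZVP: this step's barrier moves by +1.1 kcal/mol between the two.

In its class, 193 steps computed alike, the same change comes to +1.0 kcal/mol in the median and to between -0.5 kcal/mol and +3.1 kcal/mol in eight of ten: this step lies inside that span.

The class moves by +1.0 kcal/mol in the median, by less than its allowance; on a single step the median may help or not; for a next step computed alike expect the barrier at ωB97M-V/def2-TZVP within 2.1 kcal/mol of its barrier at B3LYP-D3(BJ)/def2-SVP plus the class's median: eight of ten or more of the counted steps lay inside.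

This step's own two misses: 1.1 kcal/mol with nothing added, 0.1 kcal/mol with the median added (54.0 kcal/mol against 54.1 kcal/mol); the second is within the allowance.

This step is one of the 193 steps counted.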